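Bonds to make and break, by atom label, come straight from the drawing: `C[CH2:5][N:4](O)[CH:3]=[O:1]>>C/[CH:5]=[N:4]\O.[CH2:3]=[O:1]`. The steps classed with this one are steps that start from one molecule, taken from two public data sets and computed anew; they share one pattern of bonds with it: a carbon-hydrogen bond forms, a carbon-hydrogen bond breaks, a carbon-nitrogen bond breaks and a carbon-nitrogen single bond becomes a double bond. Of a structure only the changing bonds, and which of them have an atom in common, decide on membership; 10 non-hydrogen atoms is the largest member's size.

C3-H5 forms, C5-H5 breaks and N4-C3 breaks. The reactant is a formamide whose nitrogen N4 carries three groups: the formyl carbon C3, a hydroxyl group and an ethyl group attached through C5. C3 holds one hydrogen of its own and a double bond to O1. C5 is a methylene carbon: it bears the methyl group of the ethyl and two hydrogens, and H5 is one of those two. At the saddle point C3, H5, C5 and N4 form a four-membered ring, with O1 outside it. One molecule gives two. One product is the oxime of acetaldehyde, `C/[CH:5]=[N:4]\O`: C5-N4 rises to a double bond, C5 now bears the methyl group and one hydrogen, N4 bears the hydroxyl group, and those two groups are drawn on the same side of the double bond. The other product is formaldehyde, `[CH2:3]=[O:1]`, whose carbon C3 now bears the former H5 and its original hydrogen, with O1 double-bonded to it.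

In this class one molecule passes through the saddle point; its barriers here are measured from the minimum at the reactant end of the path, at B3LYP-D3(BJ)/def2-SVP, gas phase, on that level's own geometries and harmonic frequencies. The zero-point energy is the vibrational energy left at absolute zero; the saddle point's share less the starting point's is added to the electronic barrier. -3.9 kcal/mol: that is the correction of this step, whose barrier is 81.3 kcal/mol in electronic energy and 77.4 kcal/mol with zero-point energy. 83 steps of the class are counted: their median correction is -4.1 kcal/mol, and four of five run from -5.1 kcal/mol to -3.6 kcal/mol; this step's correction lies inside that range. On a further step of the class take 4.1 kcal/mol off the electronic barrier and keep a margin of 1.0 kcal/mol: that held in at least four of five counted steps. The rule's answer for this step is 77.2 kcal/mol, the calculated barrier 77.4 kcal/mol; they part by 0.2 kcal/mol: inside the margin.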